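The forecaster could see the structures and which bonds change, and it could see no computed number of any kind. It also knew the level, the medium and what was being asked. The step as drawn is `Cl/[CH:3]=[CH:7]/[CH:6]=[CH2:5].C[C:4](C)=[CH:9]C=O>>C[C:4]1(C)[CH2:5][CH:6]=[CH:7][C@@H:3](Cl)[C@H:9]1C=O`. The step drawn here, read from left to right, is a Diels-Alder reaction. Partner A is `[CH2:5]=[CH:6]/[CH:7]=[CH:3]/Cl`, which bears C3, C5, C6 and C7, and partner B is `C[C:4](C)=[CH:9]C=O`, which bears C4 and C9.

The drawing alone settles a good deal. Two bonds form, C5-C4 and C3-C9, and they close a six-membered ring. C6-C7 rises to a double bond, while C5-C6, C7-C3 and C4-C9 each drop to a single bond. C3 carries the chlorine atom, C9 carries the formyl group, and C4 carries two methyl groups. C5 is the methylene end of partner A. What the drawing leaves open is how high the barrier stands, how long the two new bonds are at the transition state and how far the reaction has gone there.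

The forecaster reasoned that the two methyl groups would make partner B less reactive than a dienophile without them. It expected the chlorine atom to be only a weak activator of partner A. The forecaster expected a barrier noticeably higher than for an activated pair lacking those methyl groups, though still in the normal thermal range. On the lengths, C4 should on electronic grounds be the more electrophilic end, and that alone would favour a shorter C5-C4 contact. The forecaster thought the methyl groups on C4 would resist close approach as that carbon becomes a quaternary centre. It concluded that this effect should win and that C3-C9 should be the shorter bond, with C5-C4 trailing it. Both forming bonds should still be well beyond their final lengths, and the forecaster pictured a central transition state.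

A word of convention comes ahead of the energies: unless the sentence names something else, read every energy as electronic energy at M06-2X/def2-TZVP on geometries from B3LYP-D3(BJ)/def2-SVP in the gas phase and every barrier as measured from the separated molecules. The frontier orbitals of the separate partners open the account, with the HOMO of partner A at -6.5 eV at B3LYP-D3(BJ)/def2-SVP and the LUMO of partner B at -1.7 eV at B3LYP-D3(BJ)/def2-SVP. The opposite pairing involves the HOMO of partner B at -6.8 eV at B3LYP-D3(BJ)/def2-SVP and the LUMO of partner A at -1.2 eV at B3LYP-D3(BJ)/def2-SVP. Across the two pairings, the gap from the HOMO of partner B to the LUMO of partner A at B3LYP-D3(BJ)/def2-SVP, 5.5 eV, is larger than the gap from the HOMO of partner A to the LUMO of partner B at B3LYP-D3(BJ)/def2-SVP, 4.7 eV.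

The saddle point can then be divided into the cost of deforming each partner and the attraction between them: the 21.4 kcal/mol of electronic energy to distort partner A, the 16.8 kcal/mol of electronic energy to distort partner B and the electronic interaction energy of -23.0 kcal/mol between them add up to the barrier of 15.2 kcal/mol in electronic energy above the separated molecules at B3LYP-D3(BJ)/def2-SVP in the gas phase. With the energies of the convention above, the calculation arrives at a barrier of 20.3 kcal/mol at M06-2X/def2-TZVP//B3LYP-D3(BJ)/def2-SVP in the gas phase, in electronic energy, above the separated molecules. The blind forecast of 22.0 kcal/mol for the barrier in electronic energy above the separated molecules at M06-2X/def2-TZVP//B3LYP-D3(BJ)/def2-SVP in the gas phase lies 1.7 kcal/mol over the calculated value and counts as a hit. Between the two ends of the step lies a -40.0 kcal/mol reaction energy at M06-2X/def2-TZVP//B3LYP-D3(BJ)/def2-SVP in the gas phase, in electronic energy, between the separate, relaxed molecules of the two sides.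

The geometry comes next. The optimised saddle point has C5-C4 at 2.04 Å at the transition state. The forecast of 2.38 Å for C5-C4 is 0.34 Å longer than the calculated value. The second new bond appears in the same structure as C3-C9 at 2.47 Å. The forecast of 2.18 Å for C3-C9 is 0.29 Å shorter than the calculated value. The forecast that C3-C9 would be the shorter bond does not hold: C5-C4 is the shorter at the transition state. For scale, the path ends with C5-C4 at 1.55 Å at the product end of the path and C3-C9 at 1.54 Å.

How far the bonds have come needs a measure of its own: by bond order is meant the Wiberg bond order in the IAO basis, by charge the IAO charge, at B3LYP-D3(BJ)/def2-SVP. The two new bonds show C5-C4 with a bond order of 0.48 at the transition state and C3-C9 with a bond order of 0.25. Within partner A the computed structure has C6-C7 with a bond order of 1.40, C5-C6 with a bond order of 1.41 and C7-C3 with a bond order of 1.48. Partner B has C4-C9 with a bond order of 1.34. Expressed as progress, C5-C4 stands at 49% of its change in bond order, and C3-C9 stands at 26% of its change in bond order. The two forming bonds have made 37% of their change in bond order on average. Along the path the bonds change in one stage, and along the path C5-C4 changes before C3-C9. The blind forecast that the transition state would be central does not hold: the transition state is early.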